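Notes to self on the fragmentation of `C[C:8](N)([CH2:7]O)[CH2:4][CH:6]=O`, starting from what the drawing shows. C8 is a fully substituted carbon: it carries a methyl group, an amino group, the hydroxymethyl carbon C7 and the methylene C4. C4 in turn is joined to C6, which is the aldehyde carbon. The products are `C[C:8](N)=[CH2:4]` and `O=[CH:6][CH2:7]O`. Comparing the two sides gives the bookkeeping. C8-C7 breaks. C4-C6 breaks. C7-C6 forms, which hands the hydroxymethyl carbon over to the aldehyde carbon. C8-C4 rises to a double bond, and the amino group ends up on that double bond. The reacting atoms C8, C4, C6 and C7 form a ring of four atoms at the transition state.

What would one guess from the structures alone? The forecaster reasoned that a saturated carbon passing between two partners in so small a ring should be costly. It thought the amino group on C8 would support C8 while C7 leaves, and that the carbonyl group would make C6 ready to receive C7. The forecaster judged the hydroxymethyl group to be a poor migrating fragment, so it expected the barrier to stay high in spite of that help. Because of the amino group, the forecaster expected C8-C7 to change before C7-C6. It expected the cleavage of C4-C6 to trail as a second phase, so that the path would run in two stages through one saddle point. The forecaster pictured partial bonds of roughly equal extent there, so it guessed a central transition state.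

Now the path itself, from the reactant end. Two conventions before any number: energies are given in electronic energy at B3LYP-D3(BJ)/def2-SVP in the gas phase, unless something else is named, and a barrier is counted from the minimum at the reactant end of the path, and by bond order is meant the Wiberg bond order in the IAO basis.

The place to start is the beginning of the stretch, with an eye on the bond from C8 to the hydroxymethyl carbon. In the calculation, 1% into the stretch of the path in which the bonds change, the electronic energy at B3LYP-D3(BJ)/def2-SVP in the gas phase stands at 24.7 kcal/mol above the minimum at the reactant end of the path; C7-C6 is 2.53 Å long (bond order 0.02), C8-C7 is 1.81 Å long (0.84), C4-C6 is 1.49 Å long (1.00).

Where is the top? The transition state lies at 43% of the stretch of the path in which the bonds change. The climb along this path ends in a barrier in electronic energy above the minimum at the reactant end of the path at B3LYP-D3(BJ)/def2-SVP in the gas phase that comes to 57.3 kcal/mol. A single point on the same geometry yields a barrier in electronic energy above the minimum at the reactant end of the path at ωB97M-V/def2-TZVP//B3LYP-D3(BJ)/def2-SVP in the gas phase that comes to 64.8 kcal/mol. On the height, the blind forecast of 55.0 kcal/mol for the barrier in electronic energy above the minimum at the reactant end of the path at B3LYP-D3(BJ)/def2-SVP in the gas phase came out 2.3 kcal/mol too low. Regarding the location of the saddle point, the blind forecast that the transition state would be central holds: judged by how far the bond changes have come, the transition state is central.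

Past the top the thing to watch is the link between the methylene carbon and the aldehyde carbon, next to the new bond at C6. On the product side, 75% into the stretch of the path in which the bonds change, the electronic energy at B3LYP-D3(BJ)/def2-SVP in the gas phase stands at 38.4 kcal/mol above the minimum at the reactant end of the path; C7-C6 is 1.58 Å long (bond order 0.93), C8-C7 is 2.80 Å long (0.00), C4-C6 is 1.85 Å long (0.53).

Which bonds go in which sequence? For the link to the aldehyde carbon the answer is clear: along the path C8-C7 changes before C4-C6. Likewise, along the path C7-C6 changes before C4-C6. For the pair of bonds at C7, the blind forecast that C8-C7 would change before C7-C6 along the path has the numbers leaning in its favour: they put C8-C7 ahead, though not by enough on every measure for a firm call. The forecast that the path would run in two stages does not hold: along the path the bonds change in one stage.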